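Take the bonds that have to be made and broken, and read them off the reaction as drawn: `N#CC[C:9]1=[CH:6][C:1](=O)[C@@H:7]1Cl>>N#CC/[C:9]([CH:6]=[C:1]=O)=[CH:7]/Cl`. What do you see on the left? A ring of four carbons, C9, C6, C1 and C7, a cyclobutenone. C1 is the carbonyl carbon, C9 and C6 share the ring double bond, and C7 is a saturated carbon bearing chlorine and a hydrogen, joined to both C1 and C9. C9 also bears the cyanomethyl group. And on the right? An open chain, with no ring at all.

Which bond breaks, then? One: C1-C7. Does a new bond form between two atoms that were apart? None does. Everything else is a change of order between atoms already bonded. C1-C6 rises to a double bond. C1 now stands between two double bonds, one to C6 and one to oxygen, and that is a ketene. C9-C7 rises to a double bond, and C6-C9 drops to a single bond.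

How do you keep the books? Follow the electron pairs round the ring: the pair of C1-C7 ends up between C9 and C7, and the second pair of C6-C9 ends up between C1 and C6. C7 begins with four single bonds and ends as an alkene carbon with its chlorine and hydrogen. What about the shape of the product? Across C9-C7 the chlorine is drawn trans to the cyanomethyl group and cis to C6. Nothing on the cyanomethyl group takes part in the bond list. One molecule goes in and one comes out, an isomer of it, a vinylketene. How high is the pass for this ring opening?

Energies are electronic, at B3LYP-D3(BJ)/def2-SVP; the barrier is counted from the minimum at the reactant end of the path; each number in a solvent rests on single points at the gas-phase geometries and is set against the gas phase; 0.5 kcal/mol or less counts as about the same. The calculation gives this ring opening a barrier of 33.1 kcal/mol in the gas phase. With the conductor-like model, acetonitrile raises the barrier by 1.2 kcal/mol; toluene raises it by 0.7 kcal/mol. The oxygen stays on C1 in both drawn structures. With SMD, acetonitrile raises the barrier by 1.7 kcal/mol; toluene raises it by 1.3 kcal/mol. C6 keeps its hydrogen in both drawn structures. For toluene SMD leaves the barrier 0.6 kcal/mol above the conductor-like model's, the larger of the two gaps between the models. Charges are IAO charges. The labelled atoms are C1, the carbonyl carbon, C6, the alkene carbon with its hydrogen, C7, the carbon bearing chlorine, and C9, the carbon bearing the cyanomethyl group; at them C1-C7 breaks, C1-C6 rises to a double bond, C9-C7 rises to a double bond and C6-C9 drops to a single bond. Signs aside, the labelled atoms bear 0.23 e more charge at the transition state than at the reactant end of the path. Take 100 steps computed alike whose labelled atoms bear over 0.10 e more charge, signs aside, at the transition state: acetonitrile in the conductor-like model lowers the barrier in 64 of them, leaves it about the same in 20 and raises it in 16; this step is among the 16 with the higher barrier; in SMD acetonitrile raises this step's barrier.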